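On the left of `COC(=O)c1ccc([C:2](=[O:8])[SiH3:1])cc1>>COC(=O)c1ccc([C:2][O:8][SiH3:1])cc1`, the carbonyl carbon C2 carries three neighbours: O8 through a double bond, Si1 through a single bond, and one carbon of a benzene ring through a single bond. Si1 bears three hydrogens, and C2 is its one heavy neighbour. O8 is bonded to C2 alone. At the para position of the benzene ring, opposite C2, stands a methyl ester group, joined to the ring through its own carbonyl carbon. As drawn, from left to right, this step is a 1,2-shift of silicon from carbon to oxygen in an acylsilane.

The reactant thus holds two carbonyl groups, and the reacting one is that at C2. The atoms of the ester group carry no labels, and that group is drawn alike on both sides of the arrow, as is the benzene ring. One molecule stands on each side, the two structures are isomers, and neither carries a formal charge. Three bonds change, all among Si1, C2 and O8. The Si1-O8 bond forms, the Si1-C2 bond breaks, and C2-O8 drops to a single bond. The three hydrogens stay on Si1, and the ring carbon stays on C2. In the reactant, C2 uses four valences: two to O8, one to Si1 and one to the ring. New in the product `COC(=O)c1ccc([C:2][O:8][SiH3:1])cc1` is the silicon-oxygen link: O8 now bears C2 and Si1 through two single bonds, Si1 bears O8 and its three hydrogens, and C2 is drawn as a carbene carbon with two neighbours, O8 and the ring carbon.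

Barriers from the reactant at its lowest located minimum, in electronic energy, in the gas phase, on geometries optimised at B3LYP-D3(BJ)/def2-SVP. At B3LYP-D3(BJ)/def2-SVP this step's barrier is 35.6 kcal/mol, at ωB97M-V/def2-TZVP 28.9 kcal/mol: a move by -6.7 kcal/mol. The class's own record, 81 steps computed alike: a median move of -7.1 kcal/mol, eight of ten from -7.7 kcal/mol to -6.7 kcal/mol: this step lies at the upper edge of that span. The barrier at B3LYP-D3(BJ)/def2-SVP with the class's median added came within 0.6 kcal/mol of the barrier at ωB97M-V/def2-TZVP in eight of ten or more of these steps: allow for as much on a next step of the class. For this step too the sum came within the allowance: 28.5 kcal/mol, 0.4 kcal/mol from its barrier at ωB97M-V/def2-TZVP; taken as it is, the barrier at B3LYP-D3(BJ)/def2-SVP misses that at ωB97M-V/def2-TZVP by 6.7 kcal/mol; this step is one of the 81 steps counted.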